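Bonds to make and break in `[N-:5]=[N+:3]=[O:4].CCC[C:9](C)=[CH2:7]>>CCC[C@:9]1(C)[O:4][N:3]=[N:5][CH2:7]1`, by atom label: O4-C9 and N5-C7 form, O4-N3 drops to a single bond, and C9-C7 drops to a single bond. As drawn, from left to right, this step is a 1,3-dipolar cycloaddition of nitrous oxide to an alkene. Nitrous oxide, `[N-:5]=[N+:3]=[O:4]`, is drawn as a chain of three atoms: N5 at one end with the formal negative charge, N3 in the middle with the formal positive charge, and O4 at the other end. The alkene `[CH2:7]=[C:9](C)CCC` has a methylene end at C7, and C9 carries a methyl group and a propyl group. New in `CCC[C@@:9]1(C)[CH2:7][N:5]=[N:3][O:4]1` is a five-membered ring of O4, N3, N5, C7 and C9, with formal charges gone from N3 and N5. C9 is now a drawn stereocentre bearing O4, C7, the methyl group and the propyl group.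

The geometries come from B3LYP-D3(BJ)/def2-SVP; the barriers, electronic energies in the gas phase, count from the separated molecules. Between B3LYP-D3(BJ)/def2-SVP and ωB97M-V/def2-TZVP this step's barrier moves by +5.6 kcal/mol: from 22.1 kcal/mol to 27.7 kcal/mol. In its class 284 steps are computed alike, median move +5.4 kcal/mol; eight of ten are found in the span from +4.5 kcal/mol to +6.1 kcal/mol: this step lies inside that span. For a next step computed alike expect the barrier at ωB97M-V/def2-TZVP within 0.9 kcal/mol of its barrier at B3LYP-D3(BJ)/def2-SVP plus the class's median: among the steps counted the allowance covered eight of ten or more. This step's own barriers, 22.1 kcal/mol at B3LYP-D3(BJ)/def2-SVP and 27.7 kcal/mol at ωB97M-V/def2-TZVP, differ by 5.6 kcal/mol; counting the median in, the sum is 27.5 kcal/mol, the distance 0.2 kcal/mol: within the allowance. The 284 steps counted include this step.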